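Two bonds have to be made in `CC(C)/[CH:7]=[S+:6]/[O-:1].CC(C)O[CH:4]=[CH2:3]>>CC(C)O[C@H:4]1[C@@H:7](C(C)C)[S:6][O:1][CH2:3]1`: C7-C4 forms between the carbon bearing the isopropyl group and the alkene carbon bearing the isopropoxy group, and O1-C3 forms between the oxygen on sulfur and the methylene end of the alkene. As drawn, from left to right, this step is a 1,3-dipolar cycloaddition of a sulfine (a thiocarbonyl oxide) to an alkene. As drawn, C7 has a double bond to S6, S6 carries the positive formal charge and O1 the negative one. C7-S6 drops to a single bond, and C4-C3 drops to a single bond as well. The product is a ring of five atoms, running C4, C7, S6, O1, C3, with both formal charges gone. The saddle point between the two sides has the endo shape, with the isopropoxy group as the reference group, and the reacting atoms there form a ring of five atoms. This saddle point and the minima on both sides were optimised at B3LYP-D3(BJ)/def2-SVP in the gas phase. How high is the barrier, what is the energy of the whole step, and how far do these numbers differ when other levels are applied to the same structures? Energies are given in electronic energy at B3LYP-D3(BJ)/def2-SVP in the gas phase, unless something else is named, and a barrier is counted from the separated molecules. For the optimised structures the calculation gives a 13.2 kcal/mol barrier in electronic energy above the separated molecules at B3LYP-D3(BJ)/def2-SVP in the gas phase. The whole step comes with a reaction energy of -39.3 kcal/mol in electronic energy between the separate, relaxed molecules of the two sides at B3LYP-D3(BJ)/def2-SVP in the gas phase. The next level is a single point on those structures, with the same functional and another basis set. This single point yields a 13.9 kcal/mol barrier in electronic energy above the separated molecules at B3LYP-D3(BJ)/6-31G(d)//B3LYP-D3(BJ)/def2-SVP in the gas phase. For the whole step it yields a reaction energy of -38.1 kcal/mol in electronic energy between the separate, relaxed molecules of the two sides at B3LYP-D3(BJ)/6-31G(d)//B3LYP-D3(BJ)/def2-SVP in the gas phase. Going from B3LYP-D3(BJ)/def2-SVP to B3LYP-D3(BJ)/6-31G(d)//B3LYP-D3(BJ)/def2-SVP, in electronic energy in the gas phase, moves the barrier, counted from the separated molecules, by 0.7 kcal/mol, which counts as about the same. The third level is again a single point on those structures, now with another functional and another basis set in one move. The saddle point here has a 23.0 kcal/mol barrier in electronic energy above the separated molecules at PBE0-D3(BJ)/def2-TZVP//B3LYP-D3(BJ)/def2-SVP in the gas phase. The whole step here has a reaction energy of -28.7 kcal/mol in electronic energy between the separate, relaxed molecules of the two sides at PBE0-D3(BJ)/def2-TZVP//B3LYP-D3(BJ)/def2-SVP in the gas phase. Going from B3LYP-D3(BJ)/def2-SVP to PBE0-D3(BJ)/def2-TZVP//B3LYP-D3(BJ)/def2-SVP, in electronic energy in the gas phase, raises the barrier, counted from the separated molecules, by 9.8 kcal/mol.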